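Question: for `C[C:7]#[N+:5][N-:6][C:8](C(F)(F)F)=[O:1]>>C[c:7]1[n:5][n:6][c:8](C(F)(F)F)[o:1]1`, how high is the barrier, and how far does its value differ from level to level?

One bond has to be made, C7-O1, and none has to be broken outright. C7 carries the methyl group, and C8 carries the trifluoromethyl group. On the left C7-N5 is drawn as a triple bond, N6-C8 as a single bond and C8-O1 as a double bond; on the right all three stand in the ring. The chain of C7, N5, N6, C8 and O1 closes on itself, so a five-membered ring results. N5 carries a formal positive charge on the left and N6 a formal negative one; the ring on the right carries neither. The step drawn here, read from left to right, is a ring closure of an N-acyl nitrile imine to a 1,3,4-oxadiazole.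

The level is B3LYP-D3(BJ)/def2-SVP in the gas phase and the energies are given in electronic energy, unless something else is named; a barrier is counted from the minimum at the reactant end of the path. The saddle point and the minima on both sides were optimised at B3LYP-D3(BJ)/def2-SVP, and each other level here is a single point on those geometries. What does B3LYP-D3(BJ)/6-31G(d) do to the barrier, and what does PBE0-D3(BJ)/def2-TZVP do? How high does the barrier stand at each level? And what energy separates the two ends of the path?

Beginning with the change of basis set alone, going from B3LYP-D3(BJ)/def2-SVP to B3LYP-D3(BJ)/6-31G(d)//B3LYP-D3(BJ)/def2-SVP, in electronic energy in the gas phase, lowers the barrier, counted from the minimum at the reactant end of the path, by 2.3 kcal/mol. The second comparison brings in another functional and another basis set: going from B3LYP-D3(BJ)/def2-SVP to PBE0-D3(BJ)/def2-TZVP//B3LYP-D3(BJ)/def2-SVP, in electronic energy in the gas phase, moves the barrier, counted from the minimum at the reactant end of the path, by 0.8 kcal/mol, which counts as about the same.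

For the closure of the ring itself, the barrier in electronic energy above the minimum at the reactant end of the path in the gas phase, always with the saddle point and the minima on both sides as optimised at B3LYP-D3(BJ)/def2-SVP, comes to 7.9 kcal/mol at B3LYP-D3(BJ)/def2-SVP, 5.7 kcal/mol at B3LYP-D3(BJ)/6-31G(d) and 7.1 kcal/mol at PBE0-D3(BJ)/def2-TZVP.

Now the two ends of the path. Between the open chain and the ring lies a reaction energy in electronic energy between the minima at the two ends of the path at B3LYP-D3(BJ)/def2-SVP in the gas phase that comes to -28.3 kcal/mol. The next level in the sequence yields a reaction energy in electronic energy between the minima at the two ends of the path at B3LYP-D3(BJ)/6-31G(d)//B3LYP-D3(BJ)/def2-SVP in the gas phase that comes to -32.2 kcal/mol. The remaining level yields a reaction energy in electronic energy between the minima at the two ends of the path at PBE0-D3(BJ)/def2-TZVP//B3LYP-D3(BJ)/def2-SVP in the gas phase that comes to -33.6 kcal/mol.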